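What separates the chair path from the boat path in the rearrangement of `C=CCOC(=C)C(=O)NC` into `C=CCCC(=O)C(=O)NC`, in barrier and in transition-state geometry?

The labelled reactant is `CNC(=O)[C:9]([O:7][CH2:8][CH:2]=[CH2:1])=[CH2:5]`. C9 has three neighbours, none of them hydrogen: O7, C5 and the carbonyl carbon of the methylamide group. C5 is a bare methylene end, doubly bonded to C9. O7 leads on to C8, a methylene, and C8 is bonded to C2, which carries one hydrogen. C2 is doubly bonded to C1, a second methylene end. The methylamide group is thus the one substituent on the reacting atoms, and it stands on C9. Neither C5 nor C1 bears a substituent, so the new bond will join two methylene ends.

The change as drawn is `CNC(=O)[C:9]([O:7][CH2:8][CH:2]=[CH2:1])=[CH2:5]>>CNC(=O)[C:9](=[O:7])[CH2:5][CH2:1][CH:2]=[CH2:8]`. C5-C1 forms and O7-C8 breaks. C9-O7 rises to a double bond and C8-C2 rises to a double bond, while C5-C9 drops to a single bond and C2-C1 drops to a single bond. In the product the amide group stays on C9, which now carries O7 as a carbonyl oxygen, and C8 has become the methylene end of the double bond to C2.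

Both paths make and break these bonds, from one reactant to one product, so the fork lies in shape alone. The reacting atoms C1, C2, C8, O7, C9 and C5 form a ring of six atoms. That ring lies roughly as in the chair form of cyclohexane on one path and roughly as in the boat form on the other.

From the structures the forecaster expected that the chair path would have the lower barrier. The forecaster reasoned that the boat would suffer eclipsing between the two halves of the array. The forecaster pictured a flagpole contact between the hydrogen on C2 and the group on C9 in the boat. It reasoned that the amide group on C9 would be pushed toward the allyl fragment in the boat and would point into open space in the chair. The forecaster judged that the gap would be the usual margin for an unsubstituted array enlarged somewhat by that amide group.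

What follows is electronic energy at ωB97M-V/def2-TZVP on geometries from B3LYP-D3(BJ)/def2-SVP in the gas phase wherever nothing else is named, with each barrier counted from the reactant at its lowest located minimum. The blind forecast that the chair path would have the lower barrier holds: the barrier in electronic energy above the reactant at its lowest located minimum at ωB97M-V/def2-TZVP//B3LYP-D3(BJ)/def2-SVP in the gas phase on the chair path, 28.0 kcal/mol, is lower than that on the boat path, 33.3 kcal/mol. On the size of the gap, the blind forecast of 6.0 kcal/mol for the gap by which the chair path would lie below the other, both barriers taken in electronic energy above the reactant at its lowest located minimum at ωB97M-V/def2-TZVP//B3LYP-D3(BJ)/def2-SVP in the gas phase, came out 0.7 kcal/mol too large, which counts as a hit.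

Between the two transition states, the barrier in electronic energy above the reactant at its lowest located minimum at ωB97M-V/def2-TZVP//B3LYP-D3(BJ)/def2-SVP in the gas phase of the boat path lies 5.3 kcal/mol above that of the chair path. The chair path is favoured over the boat path, of the paths computed. On the product side, the reaction energy in electronic energy between the separate, relaxed molecules of the two sides at ωB97M-V/def2-TZVP//B3LYP-D3(BJ)/def2-SVP in the gas phase on the chair path, -19.7 kcal/mol, and that on the boat path, -19.7 kcal/mol, are about the same. As a second comparison, the barrier in electronic energy above the reactant at its lowest located minimum at B3LYP-D3(BJ)/def2-SVP in the gas phase on the chair path, 23.3 kcal/mol, is lower than that on the boat path, 27.6 kcal/mol.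

What, then, differs at the two saddle points? Bond orders are Wiberg bond orders in the IAO basis and charges are IAO charges, at B3LYP-D3(BJ)/def2-SVP. Take the chair path. Its saddle point has lengths of 2.34 Å for C5-C1 and 1.90 Å for O7-C8 at the chair transition state. As to progress, O7-C8 is further along than C5-C1 at the chair transition state, and the chair transition state is early.

Now the boat path. Its saddle point has lengths of 2.42 Å for C5-C1 and 1.97 Å for O7-C8 at the boat transition state. Here too the two changing bonds can be set against each other: O7-C8 is further along than C5-C1 at the boat transition state, and the boat transition state is central.

Bond by bond, the two saddle points can now be laid side by side. For the bond that forms, C5-C1 at the chair transition state, 2.34 Å, is shorter than that bond at the boat transition state, 2.42 Å. For the bond that breaks, O7-C8 at the chair transition state, 1.90 Å, is shorter than that bond at the boat transition state, 1.97 Å. Turning to the four atoms at the ends of these two bonds, the two paths are about the same in the charge on C5, the charge on O7, the charge on C8 and the charge on C1, all at the transition state.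

Does the O7-C8 distance go along with the barrier here?

In this pair the lower barrier in electronic energy above the reactant at its lowest located minimum at ωB97M-V/def2-TZVP//B3LYP-D3(BJ)/def2-SVP in the gas phase goes with the shorter O7-C8 distance at the transition state.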